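How high a climb does it take to open this four-membered ring? I start from the drawing: `CC[C@@H:2]1[CH2:4][C:1](c2ccccc2)=[N:3]1>>CC/[CH:2]=[N:3]\[C:1](c1ccccc1)=[CH2:4]`.

As drawn, from left to right, this step is a four-electron ring opening of a 1-azetine.

I read the reactant atom by atom. C2 carries the ethyl group and one hydrogen. C1 carries the phenyl group. C4 is the methylene carbon between them. N3 is double-bonded to C1 and single-bonded to C2. That settles the substituents, and I move on to the bonds.

C4-C2 breaks. No new bond forms. C4-C1 rises to a double bond. N3-C2 rises to a double bond. C1-N3 drops to a single bond. I check this against the product, `[CH2:4]=[C:1](/[N:3]=[CH:2]\CC)c1ccccc1`. It is an open chain with a methylene end at C4, and the phenyl group is still on C1. The ethyl group is still on C2. Good. The bookkeeping is done.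

Now I have four questions. How long does the breaking bond get at the saddle point? How far has it come? Have the three other bonds moved with it? Does either end of the breaking bond take up charge?

I take the length now. The calculation has C4-C2 at 1.56 Å at the reactant end of the path, and then C4-C2 at 2.16 Å at the transition state.

Next I need a measure of progress, and I fix it here: charges are IAO charges and bond orders are Wiberg bond orders in the IAO basis. C4-C2 has made 47% of its change in bond order at the transition state. The breaking bond itself stands with a bond order of 0.54 for C4-C2. For the two bonds headed for double-bond status, I read a bond order of 1.32 for C4-C1 and a bond order of 1.36 for N3-C2. The old double bond shows a bond order of 1.48 for C1-N3.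

Now the charges, atom by atom. At the methylene end I find C4 with a charge of -0.30 e at the reactant end of the path, then C4 with a charge of -0.37 e at the transition state. At the ethyl-bearing end I find C2 with a charge of 0.03 e at the reactant end of the path, then C2 with a charge of 0.07 e at the transition state.

Where does this point lie between the ring and the chain? The saddle point is central. Does the path pause anywhere on the way? Along the path the bonds change in one stage.

That leaves the climb I asked about at the start. I fix the terms for it: energies are given in free energy (low modes after Grimme, 1 M) at B3LYP-D3(BJ)/def2-SVP in the gas phase, unless something else is named, and a barrier is counted from the reactant at its lowest located minimum. The opening of the ring faces a barrier in free energy (low modes after Grimme, 1 M) above the reactant at its lowest located minimum at B3LYP-D3(BJ)/def2-SVP in the gas phase that comes to 36.7 kcal/mol.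

Where does the step end? The open chain and the ring are separated by a -2.7 kcal/mol reaction energy in free energy (low modes after Grimme, 1 M) between the separate, relaxed molecules of the two sides at B3LYP-D3(BJ)/def2-SVP in the gas phase.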